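I start from the drawing: `C[CH:2]=[N+:7]=[N-:8].C1COC([C:3]#[N:5])O1>>C[C@@H:2]1[N:7]=[N:8][N:5]=[C:3]1C1OCCO1`. C2-C3 has to form. N8-N5 has to form. No bond is drawn as breaking outright. C2-N7 drops to a single bond. C3-N5 is drawn triple on the left and double on the right. As drawn, from left to right, this step is a 1,3-dipolar cycloaddition of a diazo compound to a nitrile. Partner A is `C[CH:2]=[N+:7]=[N-:8]`, which bears C2, N7 and N8, and partner B is `[N:5]#[C:3]C1OCCO1`, which bears C3 and N5.

Now I read the atoms. C2 and N8 are the two ends of partner A, and N7 is its middle atom and takes no new partner. C3 and N5 are the two ends of the triple bond in partner B. C2 carries a methyl group and one hydrogen. C3 carries a ring carbon with two oxygens on it. The ring that closes takes in C2, N7, N8, N5 and C3.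

So I have my questions. What does the saddle point look like? Which partner gives electrons? How high is the climb, and where does the step end? I take them in that order: geometry, then electrons, then energy.

The stationary point I want has a single imaginary frequency of 412i cm-1. The optimised structure has 2.01 Å for C2-C3 and 2.39 Å for N8-N5 at the transition state. The product has a C2-C3 distance of 1.50 Å at the product end of the path and an N8-N5 distance of 1.47 Å.

Distances alone leave me short of a measure of bonding. The charges are IAO charges and the bond orders are of Wiberg's kind, in the IAO basis, at B3LYP-D3(BJ)/def2-SVP. How far has each new bond come? C2-C3 stands at 42% of its change in bond order at the transition state. N8-N5 stands at 24% of its change in bond order. And the bonds already present? I read a bond order of 1.20 for C2-N7, with a bond order of 2.51 for C3-N5 and a bond order of 2.37 for N7-N8.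

Where does this place the saddle point between the two ends? This is an early transition state, and the two forming bonds have made 33% of their change in bond order on average at the transition state. How do the bonds change along the path? Along the path the bonds change in one stage.

Next, the electrons. Which way do they go? Partner A has given up 0.22 e of charge at the transition state, and partner B has taken up 0.22 e of charge at the transition state. I turn to the frontier orbitals on the same question: the gap from the HOMO of partner B to the LUMO of partner A at B3LYP-D3(BJ)/def2-SVP, 6.9 eV, is larger than the gap from the HOMO of partner A to the LUMO of partner B at B3LYP-D3(BJ)/def2-SVP, 5.9 eV.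

Now the climb. The level is PBE0-D3(BJ)/def2-TZVP//B3LYP-D3(BJ)/def2-SVP in the gas phase and the energies are given in electronic energy, unless something else is named; a barrier is counted from the complex of the two partners. The calculation gives a barrier in electronic energy above the complex of the two partners at PBE0-D3(BJ)/def2-TZVP//B3LYP-D3(BJ)/def2-SVP in the gas phase that comes to 16.1 kcal/mol. Where does the step end? It closes with a reaction energy of -18.5 kcal/mol in electronic energy between the minima at the two ends of the path at PBE0-D3(BJ)/def2-TZVP//B3LYP-D3(BJ)/def2-SVP in the gas phase.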